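`CC[C:4](CC)=[C:1]=O.FC(F)(F)[C:2]#[CH:9]`

Carbon C1 carries the oxygen and is doubly bonded to C4, and C4 bears two ethyl groups. In the other molecule, C2 carries the trifluoromethyl group, C9 carries a hydrogen atom, and these two carbons are triply bonded. The reaction as drawn is `CC[C:4](CC)=[C:1]=O.FC(F)(F)[C:2]#[CH:9]>>CC[C:4]1(CC)[C:1](=O)[C:2](C(F)(F)F)=[CH:9]1`. As drawn, from left to right, this step is a [2+2] cycloaddition of a ketene with an alkyne to a cyclobutenone.

Two bonds form, C4-C9 and C1-C2, and a four-membered ring closes, running through C4, C1, C2 and C9. C4-C1 drops to a single bond. C2-C9 is triple in the reactant and double in the drawn product. The oxygen stays on C1, and both ethyl groups stay on C4.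

The saddle point of this step and the minima on both sides were optimised at B3LYP-D3(BJ)/def2-SVP in the gas phase. Every other level here is a single point on those structures. How high is the barrier at the level of the optimisation? What do the other levels give for this saddle point? What do they give for the energy of the whole step? How far does each barrier stand from the value at the level of the optimisation?

For the energies that come next, unless the sentence names something else, read every energy as electronic energy at B3LYP-D3(BJ)/def2-SVP in the gas phase and every barrier as measured from the separated molecules. The optimised saddle point has a barrier of 23.3 kcal/mol in electronic energy above the separated molecules at B3LYP-D3(BJ)/def2-SVP in the gas phase. The single points start with a barrier of 28.6 kcal/mol in electronic energy above the separated molecules at B3LYP/6-31G(d)//B3LYP-D3(BJ)/def2-SVP in the gas phase. The next functional appears with two basis sets, and the first of them brings a barrier of 21.4 kcal/mol in electronic energy above the separated molecules at PBE0-D3(BJ)/def2-SVP//B3LYP-D3(BJ)/def2-SVP in the gas phase. Its second basis set brings a barrier of 24.3 kcal/mol in electronic energy above the separated molecules at PBE0-D3(BJ)/def2-TZVP//B3LYP-D3(BJ)/def2-SVP in the gas phase. Two further levels close the series. One yields a barrier of 30.9 kcal/mol in electronic energy above the separated molecules at M06-2X/6-311+G(d,p)//B3LYP-D3(BJ)/def2-SVP in the gas phase. The other yields a barrier of 31.7 kcal/mol in electronic energy above the separated molecules at ωB97X-D/def2-TZVP//B3LYP-D3(BJ)/def2-SVP in the gas phase.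

The minima on the two sides answer the question on the whole step. The optimisation level itself yields a -50.3 kcal/mol reaction energy in electronic energy between the separate, relaxed molecules of the two sides at B3LYP-D3(BJ)/def2-SVP in the gas phase. The single points, in the same order, begin with a -44.2 kcal/mol reaction energy in electronic energy between the separate, relaxed molecules of the two sides at B3LYP/6-31G(d)//B3LYP-D3(BJ)/def2-SVP in the gas phase. Next comes a -59.7 kcal/mol reaction energy in electronic energy between the separate, relaxed molecules of the two sides at PBE0-D3(BJ)/def2-SVP//B3LYP-D3(BJ)/def2-SVP in the gas phase, and then a -52.8 kcal/mol reaction energy in electronic energy between the separate, relaxed molecules of the two sides at PBE0-D3(BJ)/def2-TZVP//B3LYP-D3(BJ)/def2-SVP in the gas phase. The series closes with a -46.7 kcal/mol reaction energy in electronic energy between the separate, relaxed molecules of the two sides at M06-2X/6-311+G(d,p)//B3LYP-D3(BJ)/def2-SVP in the gas phase and a -49.0 kcal/mol reaction energy in electronic energy between the separate, relaxed molecules of the two sides at ωB97X-D/def2-TZVP//B3LYP-D3(BJ)/def2-SVP in the gas phase.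

Now the barriers again, each set against the level of the optimisation and taken in the same order. To begin, in electronic energy in the gas phase, the change from B3LYP-D3(BJ)/def2-SVP to B3LYP/6-31G(d)//B3LYP-D3(BJ)/def2-SVP raises the barrier, counted from the separated molecules, by 5.3 kcal/mol. For the next level, in electronic energy in the gas phase, the change from B3LYP-D3(BJ)/def2-SVP to PBE0-D3(BJ)/def2-SVP//B3LYP-D3(BJ)/def2-SVP lowers the barrier, counted from the separated molecules, by 1.9 kcal/mol. With its second basis set, in electronic energy in the gas phase, the change from B3LYP-D3(BJ)/def2-SVP to PBE0-D3(BJ)/def2-TZVP//B3LYP-D3(BJ)/def2-SVP moves the barrier, counted from the separated molecules, by 1.0 kcal/mol: the two values count as about the same. Then, in electronic energy in the gas phase, the change from B3LYP-D3(BJ)/def2-SVP to M06-2X/6-311+G(d,p)//B3LYP-D3(BJ)/def2-SVP raises the barrier, counted from the separated molecules, by 7.6 kcal/mol. Finally, in electronic energy in the gas phase, the change from B3LYP-D3(BJ)/def2-SVP to ωB97X-D/def2-TZVP//B3LYP-D3(BJ)/def2-SVP raises the barrier, counted from the separated molecules, by 8.4 kcal/mol.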